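Which groups sit on the reacting atoms of `FC(F)(F)[C:3](=[S:2])[O:4][c:8]1ccccc1>>FC(F)(F)[C:3]([S:2][c:8]1ccccc1)=[O:4]`? On the left, C3 bears a trifluoromethyl group, a double bond to S2 and a single bond to O4. S2 is bonded to C3 alone. O4 links C3 to C8, and C8 belongs to a six-membered phenyl ring whose five other carbons each carry a hydrogen. In the drawing, the path from S2 to C8 runs through C3 and O4.

As drawn, from left to right, this step is a 1,3 shift of an aryl group from oxygen to sulfur in O-aryl thiono compounds.

Which bonds of the reactant give way? C8-O4 breaks, and C3-S2 drops to a single bond.

What is new in the product? C8-S2 forms, and O4-C3 rises to a double bond. S2 now bears the phenyl ring as well as C3, and O4 bears C3 alone.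

Electronic energies in the gas phase, barriers from the reactant at its lowest located minimum; both levels on geometries from B3LYP-D3(BJ)/def2-SVP. At M06-2X/def2-TZVP this step's barrier is 49.2 kcal/mol, at ωB97M-V/def2-TZVP 46.4 kcal/mol: a move by -2.8 kcal/mol. In its class 253 steps are computed alike, median move -2.6 kcal/mol; between -2.8 kcal/mol and -2.4 kcal/mol fall eight of ten moves: this step lies at the lower edge of that span. For a next step computed alike expect the barrier at ωB97M-V/def2-TZVP within 0.2 kcal/mol of its barrier at M06-2X/def2-TZVP plus the class's median: in the class itself that held for eight of ten or more of the steps. With nothing added this step's barriers at M06-2X/def2-TZVP and at ωB97M-V/def2-TZVP lie 2.8 kcal/mol apart; the sum with the median, 46.6 kcal/mol, is 0.2 kcal/mol off, within the allowance. This step is one of the 253 steps counted.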